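What does this ring lose, and what is left behind?

In `C[C@@H:5]1[O:2][C:7](=O)[CH2:4][CH:6]=[C:1]1C1CC1>>C/[CH:5]=[C:1](/C1CC1)[CH:6]=[CH2:4].O=[C:7]=[O:2]`, a methyl group and one hydrogen sit on C5, a cyclopropyl group sits on C1, and a carbonyl oxygen sits on C7, outside the ring. The step drawn here, read from left to right, is a retro-hetero-Diels-Alder loss of carbon dioxide from a 3,6-dihydro-2-pyranone to a diene.

The reactant `C[C@@H:5]1[O:2][C:7](=O)[CH2:4][CH:6]=[C:1]1C1CC1` has a six-membered ring of five carbons and one oxygen. In that ring, O2 links C5 to the carbonyl carbon C7, C4 is a methylene between C7 and C6, and C6 carries one hydrogen and a double bond to C1. Two molecules stand on the product side. The diene `[CH2:4]=[CH:6]/[C:1](=[CH:5]\C)C1CC1` is built on the open chain C5, C1, C6, C4, with a methylene end at C4. As drawn, its methyl group lies trans to the cyclopropyl group across C1-C5. The other molecule, `O=[C:7]=[O:2]`, is carbon dioxide, made of C7, O2 and the carbonyl oxygen. C4-C7 breaks, and C5-O2 breaks. C4-C6 rises to a double bond, C1-C5 rises to a double bond, and O2-C7 rises to a double bond, while C6-C1 drops to a single bond. C5 is a stereocentre in the reactant and a double-bond carbon in the diene.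

One set of geometries, optimised at B3LYP-D3(BJ)/def2-SVP, serves both levels; the energies are electronic, in the gas phase; each reaction energy is taken between the separate, relaxed molecules of the two sides. At B3LYP/def2-SVP this step's reaction energy is 0.4 kcal/mol; at B3LYP-D3(BJ)/def2-SVP it is 5.2 kcal/mol; that is a shift of +4.8 kcal/mol. For this class (492 counted steps), the same change of level shifts the reaction energy by +4.3 kcal/mol in the median, by +3.6 kcal/mol to +5.9 kcal/mol in eight of ten; among those counted, this step lies inside that span. Given a further step of the class, the reaction energy at B3LYP-D3(BJ)/def2-SVP is estimated as the one at B3LYP/def2-SVP plus 4.3 kcal/mol, give or take 1.6 kcal/mol, as far as that span reaches from the median; such a margin covers the move from one level to the other and says nothing of the error left at the second. For this step the rule yields 0.4 kcal/mol plus 4.3 kcal/mol, that is 4.7 kcal/mol; the value computed at B3LYP-D3(BJ)/def2-SVP is 5.2 kcal/mol; the difference, 0.5 kcal/mol, is inside the margin.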